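`C[C:7]#[N+:9][S-:1].FC(F)(F)[C:2]#[CH:6]`

Two bonds to make: C7-C2 forms and S1-C6 forms. Nothing breaks outright. What gives way is bond order: C7-N9, drawn as a triple bond in the sulfur-bearing reactant, and C2-C6, drawn as a triple bond in the fluorinated reactant, each go down in order and end up as bonds of the new ring.

Now the two molecules, atom by atom. One reactant is `C[C:7]#[N+:9][S-:1]`. Its three atoms C7, N9 and S1 stand in a row, with a formal plus charge on N9 and a formal minus charge on S1. A methyl group sits on C7, and S1 carries no group at all. The other reactant is `FC(F)(F)[C:2]#[CH:6]`, trifluoropropyne. Its triple bond joins C2 and C6. C2 carries the trifluoromethyl group and C6 carries the terminal hydrogen.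

The product is `C[c:7]1[n:9][s:1][cH:6][c:2]1C(F)(F)F`, an isothiazole, and it is one molecule made from the two, with every atom of both reactants still present. The ring has five members. Going round it, the atoms are C7, N9, S1, C6, C2, and then back to C7. Nitrogen and sulfur are still neighbours, as they were in the reactant, and the formal charges are gone from the drawing. The methyl group stays on C7, which now stands between N9 and C2. The trifluoromethyl group stays on C2, which stands between C7 and C6, so the two groups end up on neighbouring ring carbons. C6 keeps its hydrogen and is the ring carbon next to S1.

This reaction's class has a card, which rests on 59 reactions of our own computing; each is, as drawn, a 1,3-dipolar cycloaddition of a nitrile sulfide to an alkyne, and has a path that joins its two ends; all of them are computed here along the path that bonds the substituted carbon of the alkyne to the carbon end of the dipole, and vary in the group on the nitrile sulfide's carbon and in the group on the triple bond. Energies are electronic energies at ωB97M-V/def2-TZVP//B3LYP-D3(BJ)/def2-SVP in the gas phase; a barrier counts from the separated molecules. On the card the middle eight tenths of the barriers run from 5.0 kcal/mol to 13.3 kcal/mol, around a median of 6.8 kcal/mol. With each member left out in turn, the median of the others misses its barrier by 3.2 kcal/mol on the mean and comes within two kcal/mol for 37% of them. This reaction's own estimate, made without it, is 7.2 kcal/mol. The barrier from the calculation itself is 5.8 kcal/mol. Among the card's barriers this one lies inside the span that holds eight of ten. At 1.4 kcal/mol too high, the estimate's miss is smaller than the card's mean error of 3.2 kcal/mol. At the saddle point, for C7-C2 the card's middle eight tenths run from 2.31 Å to 2.45 Å, the card's estimate is 2.40 Å, the calculated length 2.41 Å; for S1-C6 the card's middle eight tenths run from 2.55 Å to 2.75 Å, the card's estimate is 2.65 Å, the calculated length 2.65 Å. By how far its bonds have changed, this is an early transition state.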